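The bonds to be made and broken, named by their labels, are read from the reaction as drawn: `CC(C)(c1ccoc1)[C:8]#[CH:9].C1CO[BH:6]O1>>CC(C)(c1ccoc1)[C:8](=[CH2:9])[B:6]1OCCO1`. The step drawn here, read from left to right, is a hydroboration of an alkyne by a free monomeric borane, boron and hydrogen adding to one side over four centres.

Two bonds are new on the product side, C8-B6 and C9-H6, and one is gone, B6-H6. H6 passes from B6 to C9. The left side holds two molecules and the right side holds one. The first molecule on the left is a terminal alkyne, in which C9 is the end carbon and carries one hydrogen, while C8 is the inner carbon and is joined to a carbon bearing two methyl groups. That same carbon also bears a furan ring, a five-membered ring of four carbons and one oxygen, through a ring carbon that has no bond to the oxygen. The second molecule is a borane built on a five-membered ring of one boron, two oxygens and two methylene carbons, the methylene carbons being bonded to each other. B6 has three neighbours there, H6 and the two ring oxygens, and in the product C8 takes the place of H6 among them. The product is an alkene. C8-C9 is drawn as a triple bond in the alkyne and as a double bond in the product. C8 and C9 each have two neighbours in the alkyne and three in the product, where C9 is a methylene end carrying the former H6 and its original hydrogen.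

One set of geometries, optimised at B3LYP-D3(BJ)/def2-SVP, serves both levels; the comparison is of electronic energies in the gas phase; a reaction energy is the difference between the separate, relaxed molecules of the two sides. From B3LYP/def2-SVP to B3LYP-D3(BJ)/def2-SVP this step's reaction energy goes from -44.7 kcal/mol to -52.0 kcal/mol; the shift is -7.3 kcal/mol. Within the class, over 155 counted steps, the shift has its median at -5.3 kcal/mol; -7.7 kcal/mol to -4.1 kcal/mol holds eight of ten; this step, one of those counted, lies inside that span. On a further step of the class, the reaction energy at B3LYP-D3(BJ)/def2-SVP is estimated as the one at B3LYP/def2-SVP less 5.3 kcal/mol, give or take 2.4 kcal/mol, that span's farthest reach from its median; the margin is on the shift between the two levels alone, not on how accurate either level is. Applied to this step, the rule turns -44.7 kcal/mol into -50.0 kcal/mol (less 5.3 kcal/mol), against -52.0 kcal/mol at B3LYP-D3(BJ)/def2-SVP, a gap of 2.0 kcal/mol, inside the margin; the rule aside, 7.3 kcal/mol separates the value at B3LYP/def2-SVP from the value at B3LYP-D3(BJ)/def2-SVP.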